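`COc1ccc(/[CH:7]=[CH:9]/[O:3][CH2:6][C:8]#[CH:2])cc1>>COc1ccc([C@H:7]([CH:2]=[C:8]=[CH2:6])[CH:9]=[O:3])cc1`

`C[Si](C)(C)O/[CH:7]=[CH:9]/[O:3][CH2:6][C:8]#[CH:2]>>C[Si](C)(C)O[C@H:7]([CH:2]=[C:8]=[CH2:6])[CH:9]=[O:3]`

As drawn, from left to right, either reaction is a propargyl Claisen-type [3,3]-sigmatropic rearrangement to an allene.

Same core in the 4-methoxyphenyl member and the trimethylsiloxy member: a six-atom chain running C7, C9, O3, C6, C8, C2. C7 and C9 share a carbon-carbon double bond, O3 is the ether oxygen joining C9 to the methylene carbon C6, and C8 and C2 are the alkyne carbons, with C2 the terminal one, still carrying its hydrogen. Each starting molecule is an enol ether of propargyl alcohol.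

The bond changes are common to both: C7-C2 forms, joining the two ends of the chain, and O3-C6 breaks. C9-O3 rises to a double bond, C7-C9 drops to a single bond, C6-C8 rises to a double bond, and C8-C2 drops to a double bond.

The one group that is changed sits directly on C7, an atom that gains a bond. In the 4-methoxyphenyl member, C7 carries a benzene ring with a methoxy group at the para position. In the trimethylsiloxy member, C7 carries an oxygen bonded to a silicon with three methyl groups.

Each product is an aldehyde, with C9 as carbonyl carbon and O3 as its oxygen. C7 is now a saturated carbon holding one hydrogen, the changed group, C9, and an allene running C2, C8, C6, with C6 its methylene end.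

The two barriers have the same kind of zero: the reactant at its lowest located minimum; at 1.0 kcal/mol or less a gap counts as too close to call; both media use one set of geometries, optimised in the gas phase; electronic energy and the level B3LYP-D3(BJ)/def2-SVP apply to every barrier here.

In the gas phase one finds a barrier of 26.2 kcal/mol for the 4-methoxyphenyl member and of 22.6 kcal/mol for the trimethylsiloxy member: the two lie 3.6 kcal/mol apart, and the trimethylsiloxy member has the lower barrier.

The barriers in a conductor-like polarizable continuum model of acetonitrile are 27.1 kcal/mol for the 4-methoxyphenyl member and 23.0 kcal/mol for the trimethylsiloxy member; the gap is 4.1 kcal/mol, and the lower barrier is the trimethylsiloxy member's.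

Going from the gas phase to the conductor-like model of acetonitrile, the barrier of the 4-methoxyphenyl member moves by +0.9 kcal/mol, that of the trimethylsiloxy member by +0.4 kcal/mol; with its sign, as the trimethylsiloxy member's barrier less the 4-methoxyphenyl member's, the gap reads -3.6 kcal/mol and then -4.1 kcal/mol: a move of 0.5 kcal/mol.

Taking the counted pairs of the class together, 79 pairs of 54 reactions, a gap moves by 0.4 kcal/mol in the median where a barrier moves by 0.5 kcal/mol (sizes alone), and by 0.7 kcal/mol or less in eight pairs of ten; of the 64 pairs whose gap is called in the gas phase, the order in the conductor-like model of acetonitrile is the same in 62, the reverse in none and too close to call in 2; this pair is one of those counted.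

Where a further pair of the class comes in, carry the gap over from the gas phase to the conductor-like model of acetonitrile unchanged and allow 0.7 kcal/mol, which covers eight cases of ten; the barriers themselves move somewhat further: 0.5 kcal/mol in the median against 0.4 kcal/mol, less than twice as far; these numbers leave aside how near the continuum model comes to the truth.

Worked on this pair: a move of 0.5 kcal/mol, within the allowance of 0.7 kcal/mol; and the order stands: the lower barrier is the trimethylsiloxy member's in the gas phase and in the conductor-like model of acetonitrile.

How often such an estimate holds was counted on some computed cases of the class; for further cases it may hold less often.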